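`C[N+:2](=[CH2:6])[C-:4](C#N)[CH:3]=[O:5]>>C[N:2]1[CH2:6][O:5][CH:3]=[C:4]1C#N`

`CC(C)C[C:3]([C-:4](C#N)[N+:2](C)=[CH2:6])=[O:5]>>CC(C)C[C:3]1=[C:4](C#N)[N:2](C)[CH2:6][O:5]1`

The two reactions drawn here belong to one class: read from left to right, each is a ring closure of an acyl azomethine ylide to a 4-oxazoline.

The single change between the two structures stands on C3: the hydrogen member carries a hydrogen atom there, the isobutyl member an isobutyl group joined through its methylene carbon. The remainder of the drawing is common to both members. Each reactant is an open-chain ylide. N2 bears a methyl group, a formal positive charge and a double bond to the methylene carbon C6. C4, with a formal negative charge, bears a cyano group and links N2 to the carbonyl carbon C3, whose oxygen is O5. In both reactions one bond forms, C6-O5, and none breaks. C3-O5 drops to a single bond, N2-C6 drops to a single bond, and C4-C3 rises to a double bond. C3 itself forms no new bond and breaks none; the varied group sits on this atom, directly next to O5, one end of the new bond. Each product is a neutral five-membered ring of N2, C6, O5, C3 and C4, with the methyl group on N2, the cyano group on C4, and the hydrogen atom or the isobutyl group on C3.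

Every barrier below is an electronic energy in the gas phase; both members' barriers are counted from the reactant at its lowest located minimum; the energies at both levels rest on the geometries optimised at B3LYP-D3(BJ)/def2-SVP; a gap is called only where it is larger than 1.0 kcal/mol. The hydrogen member comes to a barrier of 11.3 kcal/mol at M06-2X/def2-TZVP, the isobutyl member to one of 10.0 kcal/mol; between the two lies a gap of 1.3 kcal/mol, the isobutyl member being the lower. At ωB97M-V/def2-TZVP the barrier is 8.6 kcal/mol for the hydrogen member and 7.3 kcal/mol for the isobutyl member, a gap of 1.3 kcal/mol with the isobutyl member as the lower. From M06-2X/def2-TZVP to ωB97M-V/def2-TZVP the hydrogen member's barrier moves by -2.7 kcal/mol and the isobutyl member's by -2.7 kcal/mol; the gap, the isobutyl member's barrier less the hydrogen member's, stays at -1.3 kcal/mol: unchanged to the tenth. Among 30 counted pairs that 33 reactions of the class form, barriers move by 2.7 kcal/mol in the median, gaps by 0.1 kcal/mol, each taken without its sign; in eight of ten pairs the gap moves by 0.2 kcal/mol at most; 12 of the pairs have a gap that is called at M06-2X/def2-TZVP: at ωB97M-V/def2-TZVP the order is kept in 12 of these, turned round in none and too close to call in none; this pair is one of those counted. When a further pair of the class is taken up, the gap at M06-2X/def2-TZVP carries over to ωB97M-V/def2-TZVP as it is, within 0.2 kcal/mol in eight cases of ten; against a gap's 0.1 kcal/mol, a barrier's own median move is 2.7 kcal/mol: twice as much or more; these numbers are on the change of level alone, not on how true either level is. Here the gap moves by 0.0 kcal/mol, which is within the allowance of 0.2 kcal/mol; the isobutyl member has the lower barrier at M06-2X/def2-TZVP and at ωB97M-V/def2-TZVP alike: the order holds.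

How often such an estimate holds was counted on some computed cases of the class; for further cases it may hold less often.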